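`O=[C:4]=[CH:7]Br.C1COC(C[CH:8]=[O:3])O1>>O=[C:4]1[C@@H:7](Br)[C@H:8](CC2OCCO2)[O:3]1`

`O=[C:4]=[CH:7]F.C1COC(C[CH:8]=[O:3])O1>>O=[C:4]1[C@H:7](F)[C@@H:8](CC2OCCO2)[O:3]1`

The two reactions drawn here belong to one class: read from left to right, each is a [2+2] cycloaddition of a ketene with a carbonyl compound to a beta-lactone. The single change between the two structures is the halogen on C7 of the ketene: a bromine atom in the bromo member, a fluorine atom in the fluoro member. This halogen stands directly on a reacting atom, as C7 is one of the atoms that gains a bond. Besides the halogen, C7 carries one hydrogen and is doubly bonded to C4, the central ketene carbon, which is also doubly bonded to an unlabelled oxygen atom. The partner is the same aldehyde in both members, with its carbonyl group made up of C8 and O3. C8 carries one hydrogen and a methylene group, and this methylene links it to a five-membered cyclic acetal with two ring oxygen atoms. In both members, C7-C8 forms and C4-O3 forms, while C7-C4 drops to a single bond and C8-O3 drops to a single bond. No bond is drawn as breaking, and the acetal ring stays outside these changes. Each product has a four-membered ring of C4, C7, C8 and O3. In this ring, C4 is the lactone carbonyl carbon, C7 bears the halogen and C8 bears the methylene group with the acetal, and each product is drawn as one stereoisomer with stereocentres at C7 and C8.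

Every barrier below is an electronic energy in the gas phase; both levels use one set of geometries, optimised at B3LYP-D3(BJ)/def2-SVP; two barriers that lie 1.0 kcal/mol or less apart count as too close to call; for either member a barrier is the height above the separated molecules. The barriers at B3LYP/def2-SVP are 16.9 kcal/mol for the bromo member and 10.2 kcal/mol for the fluoro member: the fluoro member has the lower barrier, by 6.7 kcal/mol. The bromo member comes to a barrier of 9.5 kcal/mol at B3LYP-D3(BJ)/def2-SVP, the fluoro member to one of 4.4 kcal/mol: the two lie 5.1 kcal/mol apart, and the fluoro member has the lower barrier. The bromo member's barrier moves by -7.4 kcal/mol from B3LYP/def2-SVP to B3LYP-D3(BJ)/def2-SVP, the fluoro member's by -5.8 kcal/mol; taken as the fluoro member's barrier less the bromo member's, the gap is -6.7 kcal/mol at B3LYP/def2-SVP and -5.1 kcal/mol at B3LYP-D3(BJ)/def2-SVP, a move of 1.6 kcal/mol. Among 461 counted pairs that 357 reactions of the class form, a barrier's move has a median size of 5.6 kcal/mol, a gap's move one of 0.7 kcal/mol, and eight of ten gaps move by no more than 1.4 kcal/mol; among the 356 pairs with a called gap at B3LYP/def2-SVP the order is the same at B3LYP-D3(BJ)/def2-SVP for 318, the other way round for 1 and too close to call for 37; this pair is one of those counted. With a further pair of the class in view, the gap at B3LYP-D3(BJ)/def2-SVP is usually found within 1.4 kcal/mol of the gap at B3LYP/def2-SVP; against a gap's 0.7 kcal/mol, a barrier's own median move is 5.6 kcal/mol: twice as much or more; none of these numbers says how accurate either level is. Worked on this pair: a move of 1.6 kcal/mol, beyond the allowance of 1.4 kcal/mol; the order of the two holds, with the fluoro member the lower at B3LYP/def2-SVP as at B3LYP-D3(BJ)/def2-SVP.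

How often such an estimate holds was counted on some computed cases of the class; for further cases it may hold less often.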